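`Fc1c(F)c(F)c(/[CH:8]=[CH:6]/[O:7][CH2:2][C:5]#[CH:9])c(F)c1F>>Fc1c(F)c(F)c([C@@H:8]([CH:9]=[C:5]=[CH2:2])[CH:6]=[O:7])c(F)c1F`

`CCOC(=O)/[CH:8]=[CH:6]/[O:7][CH2:2][C:5]#[CH:9]>>CCOC(=O)[C@H:8]([CH:9]=[C:5]=[CH2:2])[CH:6]=[O:7]`

Read from left to right, both reactions drawn here are of one class: each is a propargyl Claisen-type [3,3]-sigmatropic rearrangement to an allene.

One group differs between these two: C8 carries a pentafluorophenyl group in the pentafluorophenyl member and an ethoxycarbonyl group, an ethyl ester, in the ethoxycarbonyl member. Everything else in the two reactants is identical. Each reactant is an ether with O7 in the middle. On one side of O7 is the propargyl unit: C2 is a methylene carbon bonded to C5, and C5 is triply bonded to C9, a terminal alkyne carbon that carries one hydrogen. On the other side is the vinyl unit: C6 is bonded to O7 and double-bonded to C8, and each of these two carbons holds one hydrogen. Read along the chain, the reacting atoms run C8, C6, O7, C2, C5, C9. The new bond C8-C9 joins the two ends of that chain, and O7-C2 breaks. C6-O7 rises to a double bond, C8-C6 drops to a single bond, C2-C5 rises to a double bond and C5-C9 drops to a double bond. The changed group stands directly on C8, one of the two atoms of the new bond. Each product is an aldehyde: C6 is the aldehyde carbon, with O7 as its oxygen. C8 is now a saturated carbon holding one hydrogen, the changed group, C6 and C9. The chain C9, C5, C2 is an allene with C2 as its methylene end.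

Either member's barrier starts from the reactant at its lowest located minimum; every barrier below is an electronic energy in the gas phase; which barrier is the lower is said only for gaps over 1.0 kcal/mol; each structure is the one optimised at B3LYP-D3(BJ)/def2-SVP, whatever the level of its energy.

At B3LYP/def2-SVP the calculation gives 32.0 kcal/mol for the pentafluorophenyl member and 32.6 kcal/mol for the ethoxycarbonyl member; at 0.6 kcal/mol apart the two are too close to call.

At B3LYP-D3(BJ)/def2-SVP one finds a barrier of 28.7 kcal/mol for the pentafluorophenyl member and of 30.2 kcal/mol for the ethoxycarbonyl member; the pentafluorophenyl member's is the lower by 1.5 kcal/mol.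

Set against B3LYP/def2-SVP, B3LYP-D3(BJ)/def2-SVP moves the pentafluorophenyl member's barrier by -3.3 kcal/mol and the ethoxycarbonyl member's by -2.4 kcal/mol; the gap, the ethoxycarbonyl member's barrier less the pentafluorophenyl member's, goes from +0.6 kcal/mol to +1.5 kcal/mol: a move of 0.9 kcal/mol.

Over 79 counted pairs, made of 54 reactions of this class, by size, the median move is 2.8 kcal/mol for a barrier and 0.6 kcal/mol for a gap, and eight gaps of ten move by 0.9 kcal/mol or less; the order that is called at B3LYP/def2-SVP, in 65 pairs, stands at B3LYP-D3(BJ)/def2-SVP in 59, is turned round in none and is too close to call in 6; this pair is one of those counted.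

Should a further pair of this class come up, what the gap is at B3LYP/def2-SVP serves as the estimate at B3LYP-D3(BJ)/def2-SVP, and eight of ten stay within 0.9 kcal/mol of that; a barrier by itself moves by 2.8 kcal/mol in the median, at least twice as far as a gap (0.6 kcal/mol); none of these numbers says how accurate either level is.

Here the gap moves by 0.9 kcal/mol, which is within the allowance of 0.9 kcal/mol; at B3LYP/def2-SVP the two are too close to call; at B3LYP-D3(BJ)/def2-SVP the pentafluorophenyl member has the lower barrier.

How often such an estimate holds was counted on some computed cases of the class; for further cases it may hold less often.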